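In `C[C:5](=[O:4])[CH-:8][N+:2]#[C:3]C1OCCO1>>C[c:5]1[o:4][c:3](C2OCCO2)[n:2][cH:8]1`, the bond to be made is C3-O4, and the bond to be broken is absent from the drawing: every pair of atoms joined on the left stays joined on the right. The step drawn here, read from left to right, is a ring closure of a C-acyl nitrile ylide to an oxazole. The remaining work lies in how the bonds around the new ring are redrawn. C5-O4 drops to a single bond, C8-C5 rises to a double bond, and C3-N2, drawn triple on the left, is drawn as a ring bond on the right. The product holds a five-membered ring with one oxygen and one nitrogen atom. As for the groups on the reacting atoms, C5 carries a methyl group and C3 a saturated ring with two oxygen atoms, while C8 bears one hydrogen and the formal negative charge, and N2 the formal positive charge.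

Several questions are open from the drawing alone. How far has the new bond come at the transition state, and does that structure lie nearer the open chain or the ring? Have the neighbouring bonds begun to change by then? Does the oxygen keep its charge on the way to the carbon? The bond orders are of Wiberg's kind, in the IAO basis and the charges are IAO charges, at B3LYP-D3(BJ)/def2-SVP.

The optimised saddle point has C3-O4 at 2.44 Å at the transition state, and the finished ring has C3-O4 at 1.36 Å at the product end of the path. In terms of bonding, the saddle point shows C3-O4 with a bond order of 0.20 at the transition state, and C3-O4 has made 12% of its change in bond order. The neighbouring bonds there stand as C5-O4 with a bond order of 1.61, C8-C5 with a bond order of 1.21 and C3-N2 with a bond order of 2.15. This is an early transition state. For the oxygen, the calculation assigns O4 with a charge of -0.48 e at the reactant end of the path and O4 with a charge of -0.48 e at the transition state. Its carbon partner has C3 with a charge of 0.01 e at the reactant end of the path and C3 with a charge of 0.10 e at the transition state.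

Does anything stand between the two ends of the path? Here the path has a single stage. That leaves the height of the step and the place where it ends. The level is ωB97M-V/def2-TZVP//B3LYP-D3(BJ)/def2-SVP in the gas phase and the energies are given in electronic energy, unless something else is named; a barrier is counted from the reactant at its lowest located minimum. The climb to the saddle point comes out as a barrier of 1.6 kcal/mol in electronic energy above the reactant at its lowest located minimum at ωB97M-V/def2-TZVP//B3LYP-D3(BJ)/def2-SVP in the gas phase. For the step as a whole, the calculation gives a reaction energy in electronic energy between the separate, relaxed molecules of the two sides at ωB97M-V/def2-TZVP//B3LYP-D3(BJ)/def2-SVP in the gas phase that comes to -47.0 kcal/mol.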